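`CCC[C@H:3]([CH3:5])[O:7][CH:4]=[O:2]`

The ring of atoms in which the bonds change has six members at the saddle point, C3, O7, C4, O2, H5 and C5, in the step `CCC[C@H:3]([CH3:5])[O:7][CH:4]=[O:2]>>CCC[CH:3]=[CH2:5].[O:7]=[CH:4][OH:2]`. The step drawn here, read from left to right, is an ester pyrolysis (syn elimination of an acid from a carboxylic or carbonic ester).

The reactant `CCC[C@H:3]([CH3:5])[O:7][CH:4]=[O:2]` is a formate ester of a secondary alcohol. C3 is its stereocentre, and it bears one hydrogen, a propyl chain, the methyl carbon C5 and the ester oxygen O7. C5 carries three hydrogens: H5 is the one that changes partner, and the other two stay on C5. O7 links C3 to the formyl carbon C4. C4 bears one hydrogen and, through a double bond, the carbonyl oxygen O2. The propyl chain is the only carbon substituent on the reacting atoms outside the ring members.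

The H5-C5 bond breaks and the H5-O2 bond forms: the hydrogen passes from the methyl carbon to the carbonyl oxygen. The C3-O7 bond breaks, and this cuts the ester into an alkyl part and a formate part. C5-C3 rises to a double bond. In the formate part, O7-C4 rises to a double bond and C4-O2 drops to a single bond.

The products are the terminal alkene `[CH2:5]=[CH:3]CCC` and formic acid `[O:7]=[CH:4][OH:2]`. The alkene has its new double bond between C3 and C5, with one hydrogen and the propyl chain on C3 and two hydrogens on C5; C3 is no longer a stereocentre. In the acid, the two oxygens have exchanged roles: O7 is now the carbonyl oxygen, and O2 is a hydroxyl oxygen bearing the former H5.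

Counted from the reactant at its lowest located minimum; in this class one molecule passes through the saddle point; all at B3LYP-D3(BJ)/def2-SVP in the gas phase, the geometries and harmonic frequencies too. Zero-point energy is what a molecule's vibrations keep at absolute zero; a barrier takes in its change from starting point to saddle point. In electronic energy 46.6 kcal/mol, with zero-point energy 41.9 kcal/mol: this reaction's correction comes to -4.7 kcal/mol. 208 reactions counted for the class: a median correction of -4.7 kcal/mol, four in five between -5.1 kcal/mol and -4.2 kcal/mol. What to try on a further reaction of the class: take off 4.7 kcal/mol, allow a margin of 0.5 kcal/mol; at least four cases in five stayed inside that. Here: 46.6 kcal/mol less 4.7 kcal/mol leaves 41.9 kcal/mol, against 41.9 kcal/mol computed: 0.0 kcal/mol apart, inside the margin.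

How often such an estimate holds was counted on some computed cases of the class; for further cases it may hold less often.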